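`NC(N)/C=[CH:8]/[OH:3]`

The bonds to make and break, H3-H8 on the one side, C8-H8 and O3-H3 on the other, all sit in `NC(N)/C=[CH:8]/[OH:3]>>NC(N)C=[C:8]=[O:3].[H][H]`. A hydrogen-hydrogen bond forms, a carbon-hydrogen bond breaks, a hydrogen-oxygen bond breaks and a carbon-oxygen single bond becomes a double bond: this step and the other members of its class, steps that start from one molecule, taken from two public data sets and computed anew, share this pattern of bonds. The sorting looks at the changing bonds and at which of them share an atom, at nothing beyond in the molecule; the members hold up to 9 non-hydrogen atoms.

The reactant is an enol: one neutral molecule with no ring in it. C8 is an alkene carbon. It carries O3 as a hydroxyl group, H8 as its one hydrogen, and a double bond to the unlabelled carbon next to it. That unlabelled carbon bears one hydrogen and a single bond to a saturated carbon, and the saturated carbon holds two amino groups and one hydrogen. O3 has two neighbours, C8 and H3. The two hydrogens of the step therefore sit on directly bonded atoms, H8 on the carbon and H3 on the oxygen. C8-H8 breaks, O3-H3 breaks, and H3-H8 forms between those two hydrogens. At the saddle point the reacting atoms C8, O3, H3 and H8 form a ring of four atoms. One molecule gives two: dihydrogen and a ketene. In the ketene, C8-O3 rises to a double bond, O3 bears no hydrogen, and C8 bears no hydrogen and has two double bonds, one to O3 and one to the unlabelled carbon.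

The two barriers told here count from the minimum at the reactant end of the path; in this class one molecule passes through the saddle point; all at B3LYP-D3(BJ)/def2-SVP, geometries and harmonic frequencies too, as an ideal gas at 298.15 K and 1 atm. Three terms lead from the electronic barrier to the free energy of activation: zero-point energy, thermal enthalpy, and minus the temperature times the entropy, each as a change. This step's barrier: 87.0 kcal/mol in electronic energy, 80.6 kcal/mol in free energy; the correction is -6.4 kcal/mol. The class is counted over 102 steps: their median correction is -5.9 kcal/mol, and four in five of them fall between -6.9 kcal/mol and -5.4 kcal/mol; the step told here lies inside that range. For a further step of the class: its electronic barrier less 5.9 kcal/mol, margin 1.0 kcal/mol: enough in at least four of five counted steps. Here: 81.1 kcal/mol with the median correction, 80.6 kcal/mol by the calculation: 0.5 kcal/mol apart, inside the margin.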